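At the reactant end of the path stands an open chain, which the reaction turns into a ring: `Br[C:6](=[CH2:7])[N-:8][N+:2]#[C:1]c1ccccc1>>Br[C:6]1=[N:8][N:2]=[C:1](c2ccccc2)[CH2:7]1`. As drawn, from left to right, this step is a 1,5-electrocyclisation of an N-vinyl nitrile imine.

Read the chain from its bromine end. C6 carries the bromine atom and stands in a double bond to the methylene carbon C7. C6 is also bonded to N8, which bears the formal negative charge. N8 is bonded to N2, which bears the formal positive charge, and N2 stands in a triple bond to C1. C1 carries the phenyl ring. C1 and C7 sit at the two ends of this chain, with no bond between them.

In the drawn product a five-membered ring is closed. Counting round from C1, it runs through N2, N8, C6 and C7 and back to C1. The one new bond is C1-C7. C6-C7 drops to a single bond, N8-C6 rises to a double bond, and C1-N2 is drawn double where the reactant has it triple. The bromine atom stays on C6, the phenyl ring stays on C1, and C7 carries two hydrogens on both sides of the arrow. The drawn product carries no formal charges.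

Open are the height of the barrier, the place of the transition state on the path, and how far the bond change has come there.

The numbers need a footing. The level is B3LYP-D3(BJ)/def2-SVP in the gas phase and the energies are given in electronic energy, unless something else is named; a barrier is counted from the minimum at the reactant end of the path. By bond order is meant the Wiberg bond order in the IAO basis, by charge the IAO charge.

The bond to watch is C1-C7. How long is it near the start of the stretch in which the bonds change? 3% into the stretch of the path in which the bonds change, the electronic energy at B3LYP-D3(BJ)/def2-SVP in the gas phase stands at 13.0 kcal/mol above the minimum at the reactant end of the path; C1-C7 is 2.71 Å long (bond order 0.12).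

Where does the transition state lie? The transition state comes at 30% of the stretch of the path in which the bonds change.

How far has the bond change come at that point? Judged by how far the bond change has come at the transition state, 26% (under 40% early, over 60% late), the transition state is early; the per cent of the stretch says where it lies on the way, which is another measure.

How high is the barrier? The calculation gives a barrier in electronic energy above the minimum at the reactant end of the path at B3LYP-D3(BJ)/def2-SVP in the gas phase that comes to 17.0 kcal/mol. Next to it stands a barrier in electronic energy above the minimum at the reactant end of the path at ωB97M-V/def2-TZVP//B3LYP-D3(BJ)/def2-SVP in the gas phase that comes to 13.9 kcal/mol. The path runs in one stage.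

Where on the path does C1-C7 reach the midpoint of its change? C1-C7 is half changed at 48% of the stretch of the path in which the bonds change.

What does C1-C7 look like near the close of the stretch? 98% into the stretch of the path in which the bonds change, the electronic energy at B3LYP-D3(BJ)/def2-SVP in the gas phase stands at 23.0 kcal/mol below the minimum at the reactant end of the path; C1-C7 is 1.66 Å long (bond order 0.95). The point at 98% of that stretch is not the path's end: its energy stands 16.7 kcal/mol above the minimum at the product end of the path. For this step the calculation finds a reaction energy in electronic energy between the minima at the two ends of the path at B3LYP-D3(BJ)/def2-SVP in the gas phase that comes to -39.7 kcal/mol. On the same geometries the more reliable ωB97M-V/def2-TZVP gives this step a reaction energy of -50.4 kcal/mol.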